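Look first at the two aldehydes, `N#Cc1cccc([CH:6]=[O:3])c1` and `C1COC([CH:6]=[O:3])O1`. In each, C6 is the carbonyl carbon and O3 the carbonyl oxygen. What differs? Only the group on C6: a 3-cyanophenyl group in one member, a 1,3-dioxolan-2-yl group in the other. Each aldehyde meets the partner `F/[CH:7]=[CH:9]/[CH:1]=[CH2:2]`, with fluorine on its end carbon C7. The 3-cyanophenyl member is drawn like this: `F/[CH:7]=[CH:9]/[CH:1]=[CH2:2].N#Cc1cccc([CH:6]=[O:3])c1>>N#Cc1cccc([C@@H:6]2[C@H:7](F)[CH:9]=[CH:1][CH2:2][O:3]2)c1`. Which bonds must change? Two bonds form, C7-C6 and C2-O3, and a six-membered ring closes. C6-O3 drops to a single bond, C7-C9 and C1-C2 each drop to a single bond, and C9-C1 rises to a double bond. You can see that the varied group stands directly on an atom that gains a bond.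

What would you expect from the structures alone? The forecaster reasoned that the two oxygens of the 1,3-dioxolan-2-yl group would pull electron density from the carbonyl and leave C6 distinctly electrophilic. It argued that this group would bring no pi system to stabilise the starting aldehyde. The forecaster expected the aryl ring to be conjugated with the carbonyl and to stabilise the aldehyde in its ground state. It judged that the cyano group would act mainly inductively from its meta position. The forecaster concluded that the 1,3-dioxolan-2-yl member would have the lower barrier, and it guessed the size of the gap.

Here the level is ωB97M-V/def2-TZVP//B3LYP-D3(BJ)/def2-SVP in the gas phase, energies are told in electronic energy and a barrier is measured from the separated molecules, save where something else is named. The blind forecast that the 1,3-dioxolan-2-yl member would have the lower barrier holds: the barrier in electronic energy above the separated molecules at ωB97M-V/def2-TZVP//B3LYP-D3(BJ)/def2-SVP in the gas phase for the 1,3-dioxolan-2-yl member, 20.8 kcal/mol, is lower than that for the 3-cyanophenyl member, 24.3 kcal/mol. On the size of the gap, the blind forecast of 2.0 kcal/mol for the gap by which the 1,3-dioxolan-2-yl member would lie below the other, both barriers taken in electronic energy above the separated molecules at ωB97M-V/def2-TZVP//B3LYP-D3(BJ)/def2-SVP in the gas phase, came out 1.5 kcal/mol too small, which counts as a hit.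

So what does exchanging the group on C6 do to the barrier? The barrier in electronic energy above the separated molecules at ωB97M-V/def2-TZVP//B3LYP-D3(BJ)/def2-SVP in the gas phase of the 1,3-dioxolan-2-yl member lies 3.5 kcal/mol below that of the 3-cyanophenyl member.

Now turn to the transition states. In both members the reacting atoms form a ring of six atoms, and the shape is endo. The bond orders are of Wiberg's kind, in the IAO basis and the charges are IAO charges, at B3LYP-D3(BJ)/def2-SVP. Start at C6 and its new bond to C7, then take C2-O3 beside it. C2-O3 and C7-C6 are about equally far along at the transition state of the 3-cyanophenyl member. How evenly do the two bonds change in each member? The synchronicity at the transition state of the 3-cyanophenyl member, 1.00, is larger than that at the transition state of the 1,3-dioxolan-2-yl member, 0.83. What about overall progress and the carbon atoms? The two members are about the same in the mean share of their change in bond order that the two forming bonds have made, the charge on C7, the charge on C2 and the charge on C6, all at the transition state. Now you should check the carbonyl oxygen. The charge on O3 at the transition state of the 1,3-dioxolan-2-yl member, -0.46 e, is more negative than that at the transition state of the 3-cyanophenyl member, -0.43 e. Where on the path does the saddle point lie? The transition state is central in both members.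

Where does the step end? The reaction energy in electronic energy between the separate, relaxed molecules of the two sides at ωB97M-V/def2-TZVP//B3LYP-D3(BJ)/def2-SVP in the gas phase for the 1,3-dioxolan-2-yl member, -28.9 kcal/mol, is lower than that for the 3-cyanophenyl member, -25.2 kcal/mol.

Finally, try the barriers at the level used for the geometries. The barrier in electronic energy above the separated molecules at B3LYP-D3(BJ)/def2-SVP in the gas phase for the 3-cyanophenyl member, 18.4 kcal/mol, is higher than that for the 1,3-dioxolan-2-yl member, 14.0 kcal/mol.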